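In the step `C[c:1]1[c:7](O)[c:8](C)[nH][c:6]1O>>C[C:1]1=[C:7](O)[C:8]2(C)N[C:6]12O`, all four ring carbons of the reactant carry a substituent: C6 and C7 each bear a hydroxyl group, and C1 and C8 each bear a methyl group. Its class: steps of two public data sets, computed anew, in which bonds between the same elements form, break and change their order in the same pattern. The reactant `C[c:8]1[nH][c:6](O)[c:1](C)[c:7]1O` is a pyrrole, a five-membered ring of four carbons and one nitrogen, and that nitrogen bears a hydrogen. The nitrogen is bonded to C6 and to C8. The other ring bonds link C6 to C1, C1 to C7 and C7 to C8. C6 and C8 share no bond in the reactant: the path between them runs through the nitrogen on one side and through C1 and C7 on the other. The step takes place within this one molecule, and every substituent stays on its carbon. One bond forms and none breaks: C6-C8 forms across the ring, joining the two carbons next to the nitrogen. The other three bonds change in order. C6-C1 drops to a single bond, C7-C8 drops to a single bond, and C7-C1 rises to a double bond. The product `C[C:1]1=[C:7](O)[C:8]2(C)N[C:6]12O` is bicyclic: a three-membered ring of two carbons and the nitrogen shares one carbon-carbon bond with a four-membered ring of carbons. C6 now bears its hydroxyl group, the nitrogen, C1 and C8; C8 bears its methyl group, the nitrogen, C7 and C6, so both are saturated carbons at the ring fusion. C1 and C7, with their methyl and hydroxyl groups, are the two ends of the one remaining carbon-carbon double bond, and the nitrogen, still carrying its hydrogen, is now an amine nitrogen bonded to two saturated carbons. Both barriers are electronic energies in the gas phase, counted from the minimum at the reactant end of the path, on geometries from B3LYP-D3(BJ)/def2-SVP. -1.7 kcal/mol: by so much this step's barrier moves from M06-2X/def2-TZVP, 83.6 kcal/mol, to ωB97M-V/def2-TZVP, 81.9 kcal/mol. For that change the class's median is -1.2 kcal/mol over 60 steps computed alike; eight of ten lie between -1.9 kcal/mol and -0.7 kcal/mol; this step lies inside that span. Add the class's median to a barrier at M06-2X/def2-TZVP: in eight of ten or more of these steps the sum lay within 0.7 kcal/mol of the barrier at ωB97M-V/def2-TZVP; on a next step of the class allow for as much. For this step too the sum came within the allowance: 82.4 kcal/mol, 0.5 kcal/mol from its barrier at ωB97M-V/def2-TZVP; taken as it is, the barrier at M06-2X/def2-TZVP misses that at ωB97M-V/def2-TZVP by 1.7 kcal/mol; this step is one of the 60 steps counted.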